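The acetoxy member: `CC(=O)O[C@H:1]1[CH:6]=[N:8][CH2:7]1>>CC(=O)O/[CH:1]=[CH:6]/[N:8]=[CH2:7]`

The isopropyl member: `CC(C)[C@H:1]1[CH:6]=[N:8][CH2:7]1>>CC(C)/[CH:1]=[CH:6]/[N:8]=[CH2:7]`

One class holds both reactions shown: taken from left to right as drawn, either one is a four-electron ring opening of a 1-azetine.

The two structures differ in one group: an acetoxy group in the acetoxy member, an isopropyl group in the isopropyl member. The acetoxy group is attached through its single-bonded oxygen, the isopropyl group through its central carbon. Left-hand side of each reaction: a four-membered ring of three carbons and one nitrogen, with one double bond in the ring. Right-hand side: an open chain, the ring gone. In both members C1-C7 breaks and C6-N8 drops to a single bond. C1-C6 rises to a double bond, and so does N8-C7. The chain runs C1, C6, N8, C7, with C7 as a methylene end. The changed group sits on C1 on both sides, directly on an atom whose bonds change: a ring carbon on the left, a carbon of the new carbon-carbon double bond on the right.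

Reactants and products keep their gas-phase structures, and the solvent model is applied to these in a single-point calculation; lower means further towards the negative; at 1.0 kcal/mol or less apart, two reaction energies are too close to call; either member's reaction energy is a difference between the reactant and the product, each at its lowest located minimum: right-hand side less left-hand side; the reaction energies compared are electronic ones, from the single level B3LYP-D3(BJ)/def2-SVP.

For the reaction energy in the gas phase the calculation returns -11.2 kcal/mol for the acetoxy member and -9.3 kcal/mol for the isopropyl member; the acetoxy member's reaction energy is the lower of the two, by 1.9 kcal/mol.

The acetoxy member's reaction energy in a conductor-like polarizable continuum model of acetonitrile amounts to -10.1 kcal/mol, the isopropyl member's to -8.3 kcal/mol; the acetoxy member's reaction energy is the lower of the two, by 1.8 kcal/mol.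

The isopropyl member's reaction energy less the acetoxy member's equals the energy of an exchange on paper, in which the isopropyl member's reaction runs forwards and the acetoxy member's backwards.

Between the gas phase and the conductor-like model of acetonitrile the shifts in reaction energy are +1.1 kcal/mol for the acetoxy member, +1.0 kcal/mol for the isopropyl member; the difference was +1.9 kcal/mol and becomes +1.8 kcal/mol: a change of 0.1 kcal/mol.

In this class, where 313 pairs of 264 reactions are counted, a pair's difference changes by a median of 0.4 kcal/mol, against 0.9 kcal/mol for a reaction energy alone, both as sizes; in eight pairs out of ten the change is 0.8 kcal/mol or less; for the 232 pairs that can be ranked in the gas phase, the ranking in the conductor-like model of acetonitrile is the same in 218, reversed in none and too close to call in 14; this pair is one of the pairs counted for the class.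

For one more pair from the class, the difference in the conductor-like model of acetonitrile can be put equal to the one in the gas phase, a rule that is off by 0.8 kcal/mol or less eight times out of ten; of the 232 ranked pairs the ranking survives in 218; for a single reaction energy the median shift is 0.9 kcal/mol: at least twice a difference's 0.4 kcal/mol; what is measured is the change of medium, not the error of the continuum model.

For this pair the rule is off by 0.1 kcal/mol, a miss within the 0.8 kcal/mol that covers eight pairs in ten; in the gas phase as in the conductor-like model of acetonitrile, the lower reaction energy belongs to the acetoxy member.

How often such an estimate holds was counted on some computed cases of the class; for further cases it may hold less often.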